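Start with what sits at the reacting carbons. In `Cl[C:3]1=[CH:12][CH2:1][CH2:9][CH:6]=[CH:13]1`, C1 and C9 are neighbouring ring methylene carbons: H1 is one of the two hydrogens on C1, H9 one of the two on C9. The other ring neighbour of C1 is the alkene carbon C12, and that of C9 is the alkene carbon C6. The chlorine stands on C3, the carbon double-bonded to C12. This ring has six members. The other reactant, `CN1C(=O)[CH:8]=[CH:7]C1=O`, is a maleimide with a methyl group on nitrogen, and its ring has five members. C8 and C7 are its two alkene carbons, each bearing one hydrogen and one carbonyl carbon. The right-hand side holds chlorobenzene, `Cl[c:3]1[cH:12][cH:1][cH:9][cH:6][cH:13]1`, and the succinimide with a methyl group on nitrogen, `CN1C(=O)[CH2:8][CH2:7]C1=O`. The step drawn here, read from left to right, is a transfer of two hydrogens from a dihydroarene to an alkene, drawn as one step. H1 leaves C1 and passes to C8, so H1-C1 is lost and H1-C8 is a new bond. H9 leaves C9 and passes to C7, so C9-H9 is lost and H9-C7 is a new bond. C8-C7 drops to a single bond, and C8 and C7 each end up as ring methylene carbons beside a carbonyl carbon. C1 and C9 each end up with one hydrogen. C1-C9, C1-C12, C9-C6 and C13-C3, drawn single on the left, gain double-bond character in the benzene ring on the right. Both levels are run on one set of geometries, from B3LYP-D3(BJ)/def2-SVP; each reaction energy is taken between the separate, relaxed molecules of the two sides; the energies are electronic, in the gas phase. This step's reaction energy reads -41.9 kcal/mol at M06-2X/def2-TZVP and -41.2 kcal/mol at ωB97M-V/def2-TZVP: a shift of +0.7 kcal/mol. Within the class, over 42 counted steps, the same change of level shifts the reaction energy by +0.6 kcal/mol in the median, by +0.4 kcal/mol to +0.8 kcal/mol in eight of ten; this step, one of those counted, lies inside that span. On a further step of the class, its reaction energy at M06-2X/def2-TZVP plus 0.6 kcal/mol stands for the one at ωB97M-V/def2-TZVP, with a margin of 0.2 kcal/mol (how far the span above reaches from its median); it is the shift's spread that the margin measures: how near either level comes to the true value is another matter. Applied to this step, the rule turns -41.9 kcal/mol into -41.3 kcal/mol (plus 0.6 kcal/mol), against -41.2 kcal/mol at ωB97M-V/def2-TZVP, 0.1 kcal/mol away, inside the margin.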